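How does this step run from one end to the other? Let us take it slowly and begin with the drawing: `FC(F)(F)/[C:2]([CH:6]=[CH2:3])=[CH:9]\COC/[CH:1]=[CH:8]/F>>FC(F)(F)[C:2]1=[CH:6][CH2:3][C@H:8](F)[C@H:1]2COC[C@@H:9]12`.

Read the left side group by group. The trifluoromethyl group sits on C2, and C2 stands between C6 and C9. C3 is a methylene end, double-bonded to C6. C2 is double-bonded to C9. C9 carries a tether of three atoms, a methylene, the ether oxygen and a second methylene, and this tether leads over to C1. C1 is double-bonded to C8, and C8 bears the fluorine.

Now compare the two sides. C3-C8 forms, and C9-C1 forms. C6-C2 rises to a double bond. C3-C6 drops to a single bond, C2-C9 drops to a single bond, and C8-C1 drops to a single bond. The product as drawn holds a six-membered ring fused to a five-membered ring that contains the oxygen.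

The step drawn here, read from left to right, is an intramolecular Diels-Alder reaction.

What would one expect from these structures alone? The forecaster reasoned that a step of this kind would pass through a single transition state, in one stage. It argued that the tether would force C9-C1 short. It reasoned that the fluorine would make C8 a poorer partner for C3. The forecaster concluded that C9-C1 would change earlier and that C3-C8 would lag. The forecaster judged the trifluoromethyl group and the fluorine to be a mismatched pair that would raise the barrier. It expected the tether to lower the barrier again. The forecaster judged that the transition state would lie near the middle of the path.

Now we walk the path, and two conventions come along. Unless something else is named, barriers are counted from the minimum at the reactant end of the path and given in electronic energy, in the gas phase, at B3LYP-D3(BJ)/def2-SVP. Bond orders are Wiberg bond orders in the IAO basis.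

Where does the transition state lie? The transition state comes at 44% of the stretch of the path in which the bonds change. The blind forecast that the transition state would be central does not hold: judged by how far the bond changes have come at the transition state, 33% on average (under 40% early, over 60% late), the transition state is early; the per cent of the stretch says where it lies on the way, which is another measure.

The two bonds to watch are C3-C8 and C9-C1. 44% of the way along the stretch of the path in which the bonds change, the electronic energy at B3LYP-D3(BJ)/def2-SVP in the gas phase lies 21.1 kcal/mol above the minimum at the reactant end of the path; C3-C8 measures 2.29 Å (bond order 0.32), C9-C1 measures 2.25 Å (0.32).

And do these two bonds change together or one after the other? The blind forecast that C9-C1 would change before C3-C8 along the path does not hold: along the path C9-C1 and C3-C8 change together. C9-C1 and C3-C8 are about equally far along at the transition state. For each bond on its own, C3-C8 has made half of its change by 55% of the stretch of the path in which the bonds change, and C9-C1 has made half of its change by 54% of that stretch. The blind forecast that the path would run in one stage holds: along the path the bonds change in one stage.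

How high is the climb? The calculation gives a barrier that comes to 26.4 kcal/mol in electronic energy above the minimum at the reactant end of the path at ωB97M-V/def2-TZVP//B3LYP-D3(BJ)/def2-SVP in the gas phase. Beside it stands a barrier that comes to 21.1 kcal/mol in electronic energy above the minimum at the reactant end of the path at B3LYP-D3(BJ)/def2-SVP in the gas phase. The blind forecast of 25.0 kcal/mol for the barrier in electronic energy above the minimum at the reactant end of the path at B3LYP-D3(BJ)/def2-SVP in the gas phase proved 3.9 kcal/mol too high.

Look again at C3-C8 and C9-C1. 96% of the way along the stretch of the path in which the bonds change, the electronic energy at B3LYP-D3(BJ)/def2-SVP in the gas phase lies 23.7 kcal/mol below the minimum at the reactant end of the path; C3-C8 measures 1.68 Å (bond order 0.93), C9-C1 measures 1.73 Å (0.90). The path goes on beyond the point at 96% of that stretch: the energy there is still 15.0 kcal/mol above the minimum at the product end of the path. The step has a reaction energy of -38.7 kcal/mol in electronic energy between the minima at the two ends of the path at B3LYP-D3(BJ)/def2-SVP in the gas phase.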